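`COC(=O)c1ccc([N:7]2[CH2:5][CH2:6][C:9]2=O)cc1`

What does the molecule with the four-membered ring on its benzene ring turn into, and which bonds change on the way?

Take the groups on the atoms that matter. N7 carries a benzene ring, and the ring carbon opposite the one bonded to N7 bears a methyl ester group. C9 is a carbonyl carbon. C5 and C6 are methylene carbons, each with two hydrogens. The step as drawn is `COC(=O)c1ccc([N:7]2[CH2:5][CH2:6][C:9]2=O)cc1>>COC(=O)c1ccc([N:7]=[C:9]=O)cc1.[CH2:5]=[CH2:6]`. As drawn, from left to right, this step is a [2+2] cycloreversion of a beta-lactam to an alkene and an isocyanate.

The left side holds a single molecule, a methyl benzoate with the lactam nitrogen on its para carbon. Its lactam ring has four atoms. In that ring, N7 is bonded to C5, C5 to C6, C6 to C9, and C9 to N7, while the carbonyl oxygen stands outside the ring on C9.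

The right side holds two molecules. One is a methyl benzoate with an isocyanate group on its para carbon, and that group runs from N7 through C9 to the oxygen. The other is ethylene, built from C5 and C6 with their hydrogens.

Two bonds break, C6-C9 and C5-N7. C6-C9 joined a methylene carbon to the carbonyl carbon, and C5-N7 joined the other methylene carbon to the nitrogen. C5-C6 rises to a double bond, the one in ethylene. N7-C9 rises to a double bond as well, the one that links nitrogen and carbon in the isocyanate group. On the product side N7 has two neighbours, a benzene ring carbon and C9, and C9 has two neighbours, N7 and the oxygen.

Each reaction energy is taken between the separate, relaxed molecules of the two sides; electronic energies in the gas phase are used throughout; both levels are run on one set of geometries, from B3LYP-D3(BJ)/def2-SVP. From B3LYP-D3(BJ)/def2-SVP to B3LYP-D3(BJ)/def2-TZVP this step's reaction energy goes from 21.6 kcal/mol to 15.0 kcal/mol; the shift is -6.6 kcal/mol. Among the 46 steps counted for this class, the median shift is -6.6 kcal/mol, with eight of ten between -7.4 kcal/mol and -6.4 kcal/mol; among those counted, this step lies inside that span. As to a further step of the class, take 6.6 kcal/mol off its reaction energy at B3LYP-D3(BJ)/def2-SVP to estimate the one at B3LYP-D3(BJ)/def2-TZVP; 0.8 kcal/mol is the margin, that span's farthest reach from its median; such a margin covers the move from one level to the other and says nothing of the error left at the second. On this step 21.6 kcal/mol less 6.6 kcal/mol gives 15.0 kcal/mol, which is the value computed at B3LYP-D3(BJ)/def2-TZVP to the tenth.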